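Question: how does the hydroxyl group of `C/[C:1](O)=[C:2](/N)[CH2:9][OH:5]` travel from one end of its three-carbon unit to the other, and what does the trip cost?

Start with what the drawing shows. C1 carries a methyl group and a hydroxyl group and is doubly bonded to C2. C2 bears the amino group and the methylene carbon C9, and C9 holds the hydroxyl oxygen O5. In the product `[CH2:9]=[C:2](N)[C:1](C)(O)[OH:5]` the oxygen O5 sits on C1, which then carries two hydroxyl groups, and C9 is a terminal methylene carbon. Written with labels, the step is `C/[C:1](O)=[C:2](/N)[CH2:9][OH:5]>>C[C:1](O)([OH:5])[C:2](N)=[CH2:9]`. The bond C9-O5 breaks and the bond C1-O5 forms. C1-C2 drops to a single bond, and C9-C2 rises to a double bond. No second molecule takes part, and the reacting atoms C1, C2, C9 and O5 make up a ring of four atoms at the transition state.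

What would one say from the structures alone? The forecaster reasoned that an oxygen bridging both ends of the three-carbon unit is an awkward arrangement, so the barrier should be high. It reasoned that the amino group on C2 and the hydroxyl group on C1 would support positive charge spreading over the carbon chain as the oxygen departs, and that this should take something off the cost, though it was probably mistaken about the amino group, which sits on the middle carbon of the allyl unit and cannot share that charge by resonance. The forecaster argued that the same polarisation would let the old carbon-oxygen bond loosen before the oxygen could bind at the other end. The forecaster thought the energy change between the two ends of the path would be slight, so the transition state should be central. It expected no hidden intermediate and a path in one stage.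

Now the path itself, from the reactant end onward. Two conventions come in front of the numbers: barriers are counted from the minimum at the reactant end of the path; unless something else is named they are given in electronic energy, in the gas phase, at B3LYP-D3(BJ)/def2-SVP. Also, bond orders are Wiberg bond orders in the IAO basis and charges are IAO charges.

The thing to watch on the way up is the oxygen and its two carbon partners: at 24% of the stretch of the path in which the bonds change the electronic energy at B3LYP-D3(BJ)/def2-SVP in the gas phase is 52.6 kcal/mol above the minimum at the reactant end of the path, with C1-O5 at 2.40 Å (bond order 0.13), C9-O5 at 1.99 Å (0.60). The top of the path is the next place to look, and the transition state lies at 40% of the stretch of the path in which the bonds change. The climb to it comes out as a barrier of 59.9 kcal/mol in electronic energy above the minimum at the reactant end of the path at B3LYP-D3(BJ)/def2-SVP in the gas phase. A single-point energy on the same geometry yields a barrier of 59.7 kcal/mol in electronic energy above the minimum at the reactant end of the path at ωB97M-V/def2-TZVP//B3LYP-D3(BJ)/def2-SVP in the gas phase. On the height, the blind forecast of 44.0 kcal/mol for the barrier in electronic energy above the minimum at the reactant end of the path at B3LYP-D3(BJ)/def2-SVP in the gas phase was 15.9 kcal/mol too low. The blind forecast that the transition state would be central holds: judged by how far the bond changes have come, the transition state is central.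

Beyond the top, the question is where the oxygen stands between C9 and C1 on the way to the product: at 76% of the stretch of the path in which the bonds change the electronic energy at B3LYP-D3(BJ)/def2-SVP in the gas phase is 37.2 kcal/mol above the minimum at the reactant end of the path, with C1-O5 at 1.88 Å (bond order 0.63), C9-O5 at 2.54 Å (0.08).

Do the two carbon-oxygen bonds change as a pair or in sequence? Regarding the sequence, the blind forecast that C9-O5 would change before C1-O5 along the path holds: along the path C1-O5 lags behind C9-O5. For the profile as a whole: the forecast that the path would run in one stage holds: the path runs in one stage.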